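The bonds to settle are in `c1ccc([C:4]2=[CH:3]CCC[C@H:6]2[N:1]=[N+:8]=[N-:2])nc1>>c1ccc([C:4]2=[CH:6]CCC[C@@H:3]2[N:2]=[N+:8]=[N-:1])nc1`: N2-C3 has to form and N1-C6 has to break. I start with the carbon ring. It has six members: C3, C4, C6 and three methylene groups. C4 carries the pyridine ring, on both sides of the arrow. C6 carries the azide group through N1. N8 is the middle nitrogen. N2 is the end nitrogen, with no bond to carbon on the left. On the right the roles are swapped: N2 is bonded to C3, and N1 is the free end. The carbon double bond has to shift as well. C4-C3 drops to a single bond. C6-C4 rises to a double bond. That is everything I can read off the drawing, and now I name the step.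

The step drawn here, read from left to right, is a [3,3]-sigmatropic shift of an allylic azide (Winstein rearrangement). The two sides of this step are mirror images of one molecule, which a drawing without stereo marks does not show: the step is degenerate.

The drawing gives me no height, so I ask. How high does the saddle point stand over the reactant? What does the reaction energy come to? How far do these numbers differ from one level to another? The saddle point and the minima on both sides were optimised at B3LYP-D3(BJ)/def2-SVP, and every other level here is a single point on those geometries. What follows is electronic energy at B3LYP-D3(BJ)/def2-SVP in the gas phase wherever nothing else is named, with each barrier counted from the reactant at its lowest located minimum.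

I begin with the geometry's own level. The calculation gives a barrier of 24.3 kcal/mol in electronic energy above the reactant at its lowest located minimum at B3LYP-D3(BJ)/def2-SVP in the gas phase. For the two sides I note a reaction energy in electronic energy between the separate, relaxed molecules of the two sides at B3LYP-D3(BJ)/def2-SVP in the gas phase that comes to -0.1 kcal/mol.

Now I keep the basis set and take the next level. Here I find a barrier of 27.0 kcal/mol in electronic energy above the reactant at its lowest located minimum at B3LYP/def2-SVP//B3LYP-D3(BJ)/def2-SVP in the gas phase. The two sides stand at a reaction energy in electronic energy between the separate, relaxed molecules of the two sides at B3LYP/def2-SVP//B3LYP-D3(BJ)/def2-SVP in the gas phase that comes to 0.1 kcal/mol. I write down the shift at once. Set against B3LYP-D3(BJ)/def2-SVP, B3LYP/def2-SVP//B3LYP-D3(BJ)/def2-SVP raises the barrier, counted from the reactant at its lowest located minimum, by 2.7 kcal/mol, both in electronic energy in the gas phase.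

Next I keep the geometry's own functional and swap only the basis set. This level has a barrier of 21.1 kcal/mol in electronic energy above the reactant at its lowest located minimum at B3LYP-D3(BJ)/6-31G(d)//B3LYP-D3(BJ)/def2-SVP in the gas phase. For the two sides it has a reaction energy in electronic energy between the separate, relaxed molecules of the two sides at B3LYP-D3(BJ)/6-31G(d)//B3LYP-D3(BJ)/def2-SVP in the gas phase that comes to -0.3 kcal/mol. Again the shift. Set against B3LYP-D3(BJ)/def2-SVP, B3LYP-D3(BJ)/6-31G(d)//B3LYP-D3(BJ)/def2-SVP lowers the barrier, counted from the reactant at its lowest located minimum, by 3.2 kcal/mol, both in electronic energy in the gas phase.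

One level remains, with another functional and another basis set. Its single point gives a barrier of 26.5 kcal/mol in electronic energy above the reactant at its lowest located minimum at M06-2X/6-311+G(d,p)//B3LYP-D3(BJ)/def2-SVP in the gas phase. Between the two sides I get a reaction energy in electronic energy between the separate, relaxed molecules of the two sides at M06-2X/6-311+G(d,p)//B3LYP-D3(BJ)/def2-SVP in the gas phase that comes to -0.6 kcal/mol. I close the list with its shift. Set against B3LYP-D3(BJ)/def2-SVP, M06-2X/6-311+G(d,p)//B3LYP-D3(BJ)/def2-SVP raises the barrier, counted from the reactant at its lowest located minimum, by 2.2 kcal/mol, both in electronic energy in the gas phase.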